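Here is the molecule: `COC1=C(C(C)C)C(=O)C=[C:2]([CH2:6][N:4]([C:5]([CH:1]2CCCCC2)=[O:3])[CH:7]2CCCCC2)C1=O`. Start at the far end of the quinone ring, at the carbon carrying the methoxy group. Its neighbour holds an isopropyl group, and a ketone carbonyl flanks each of these ring carbons. Follow the ring past the second ketone carbonyl and the ring hydrogen to C2, the carbon with the side chain, which lies between that ring hydrogen and the carbonyl beside the methoxy carbon. From C2, step out through the methylene carbon C6 to N4. This nitrogen also holds C7, a member of a cyclohexane ring, and the acyl carbon C5. C5 carries the oxygen O3 and, through C1, another cyclohexane ring.

The step is a rotation about the carbon-nitrogen bond of a tertiary amide. The axis is C5-N4, with C6 and C7 on the nitrogen end and O3 and C1 on the carbon end. OrbMol v2 (a neural network potential) produced energies and coordinates.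

The drawing leaves several matters open. Which nitrogen substituent sits beside O3 at each end of the step? How far round do the torsions go, and where do the groups lean halfway? Does the axis stretch, and does the nitrogen keep its shape? Do the neighbouring bonds join in? How high is the saddle point, and where does the step end?

C6 and C7 trade places: C6 is on the side of O3 in the form it leaves, C7 in the form it reaches. At the saddle point the dihedral angle O3-C5-N4-C6 comes to 76°; it is about 0° in the form it leaves and about 160° in the form it reaches. In the form it leaves the torsion angle O3-C5-N4-C7 is about -175°, at the transition state -59°, in the form it reaches about 0°. At the transition state both groups on N4 lean toward O3, one on each face of the carbonyl plane. In the form it leaves C5-N4 is 1.37 Å, at the saddle point 1.45 Å, in the form it reaches 1.38 Å. The total of the bond angles around N4 moves from 360° through about 340° in the transition state to 358°. C5-O3 is 1.22 Å in the form it leaves, 1.20 Å at the transition state and 1.22 Å in the form it reaches. C5-C1 is 1.52 Å in the form it leaves, 1.51 Å at the saddle and 1.54 Å in the form it reaches. C5-C1 turns as well on the way. The group joined through C6-N4 turns as well: the torsion C2-C6-N4-C5 is about 85° in the form it leaves, 124° at the saddle point and about 100° in the form it reaches.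

OrbMol v2 mimics ωB97M-V with def2-TZVPD. Now for the energy profile along this path. Gas-phase electronic energy is meant, counted from the first minimum. The step demands a climb of 15.3 kcal/mol to the saddle point. The barrier belongs to one initial conformer. The step ends 6.0 kcal/mol above its start, and the form it reaches faces a barrier of 9.3 kcal/mol for the way back. Just one of the two paths over the top was computed.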